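Bonds to make and break in `C=C[CH2:7][NH:1][C:5](C)(C)[CH2:4]C>>C=C/[CH:7]=[NH+:1]/[C-:5](C)C.C[CH3:4]`: C4-H7 forms, while C5-C4 and C7-H7 break. By its class are meant the steps of two public data sets, computed anew, that share its pattern of bonds formed, broken and changed in order between the same elements.

The reactant `C=C[CH2:7][NH:1][C:5](C)(C)[CH2:4]C` is a neutral secondary amine, an open chain with no ring in it. N1 carries one hydrogen and two carbon groups. On one side stands an allyl group: C7 is its methylene carbon, bonded to N1, and it bears H7 and one other hydrogen. Its remaining neighbour is the inner carbon of a terminal carbon-carbon double bond, and that double bond is drawn the same on both sides of the reaction. On the other side of N1 stands C5, which bears no hydrogen at all: its four neighbours are N1, two methyl groups and C4. C4 is the methylene carbon of an ethyl group, with two hydrogens and a terminal methyl group.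

The atoms that give up and receive H7 are C7 and C4, and N1 and C5 stand between them in the chain. One molecule becomes two, and neither product contains a ring. C4 takes H7 and leaves with its methyl group as ethane, `CC`. The other product is `C=C/[CH:7]=[NH+:1]/[C-:5](C)C`. What is new in it: C7 has one hydrogen and a double bond to the nitrogen; N1, still holding its hydrogen, bears a formal positive charge; C5, now with only the two methyl groups and N1 as neighbours, bears a formal negative charge. The two formal charges cancel, and this product is neutral overall.

Counted from the minimum at the reactant end of the path: electronic energies, gas phase, geometries from B3LYP-D3(BJ)/def2-SVP throughout. This step's barrier reads 78.6 kcal/mol at M06-2X/def2-TZVP and 79.6 kcal/mol at ωB97M-V/def2-TZVP, a move by +1.0 kcal/mol. The class's own record, 79 steps computed alike: a median move of +0.4 kcal/mol, eight of ten from -0.1 kcal/mol to +0.8 kcal/mol: this step lies over the upper end of that span. Between M06-2X/def2-TZVP and ωB97M-V/def2-TZVP the class's median move is small, +0.4 kcal/mol: on a next step of this class computed alike it is the allowance that counts: 0.5 kcal/mol around the barrier at M06-2X/def2-TZVP with the median added, as in eight of ten or more of these steps. On this step itself 78.6 kcal/mol with the median added gives 79.0 kcal/mol, 0.6 kcal/mol from the 79.6 kcal/mol at ωB97M-V/def2-TZVP: outside that allowance; without the median added the miss is 1.0 kcal/mol; this step is itself among the 79 steps counted.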